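In `C[C:6](=[O:3])[C:9](c1ccccn1)=[C:1]=[O:7].C[CH:10]=[O:2]>>C[C:6]1=[C:9](c2ccccn2)[C:1](=[O:7])[O:2][C@H:10](C)[O:3]1`, C9 of the first molecule carries a pyridine ring, joined through the ring carbon next to the ring nitrogen, and an acetyl group. The carbonyl carbon of that acetyl group is C6, which bears a methyl group and the oxygen O3. C9 is also doubly bonded to C1, and C1 is doubly bonded to O7: this is the ketene unit. The second molecule is acetaldehyde, in which C10 bears a methyl group and a hydrogen and is doubly bonded to O2.

The step drawn here, read from left to right, is a [4+2] cycloaddition of an alpha-oxoketene with a carbonyl compound to a 1,3-dioxin-4-one.

Which atoms of the two molecules become bonded to each other? Two bonds form, and each joins one molecule to the other. O3-C10 links the acetyl oxygen to the aldehyde carbon, and C1-O2 links the ketene carbon to the aldehyde oxygen.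

What becomes of the bonds already present? C6-C9 rises to a double bond. O3-C6 drops to a single bond, C9-C1 drops to a single bond, and C10-O2 drops to a single bond. No bond breaks as drawn, and the product holds every atom of both molecules.

What is new in the product? It has a six-membered ring of C6, C9, C1, O2, C10 and O3. The ring double bond carries the methyl group on C6 and the pyridine ring on C9. C1 is a carbonyl carbon bearing O7 and the ring oxygen O2. C10 bears a hydrogen, a methyl group and the two ring oxygens, and it is drawn with one defined configuration.

Both barriers count from the separated molecules, at B3LYP-D3(BJ)/def2-SVP in the gas phase, with geometries and harmonic frequencies of that level; in this class two molecules meet at the saddle point. The energy that vibrations keep at absolute zero, the zero-point energy, differs between starting point and saddle point: that difference is added. This reaction's barrier: 4.0 kcal/mol in electronic energy, 5.5 kcal/mol with zero-point energy; the correction is +1.5 kcal/mol. 66 reactions of the class are counted: their median correction is +1.8 kcal/mol, and four of five run from +1.4 kcal/mol to +2.2 kcal/mol. A margin of 0.4 kcal/mol around the electronic barrier plus 1.8 kcal/mol took in at least four in five of these reactions: keep it for a further reaction. 4.0 kcal/mol plus 1.8 kcal/mol makes 5.8 kcal/mol; computed: 5.5 kcal/mol; the gap, 0.3 kcal/mol, lies inside the margin.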